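Problem: for the reaction `[H]/[O+]=[N+:7](\[NH-:5])[CH2-:6].O[CH3:4]>>O[N:7]([NH2:5])[CH2:6][CH2:4]O`, how high is the barrier, and how long are C6-C4, N5-H4 and C4-H4 at the transition state? As to the convention, the level is B3LYP-D3/TZVP in the gas phase and the energies are given in electronic energy, unless something else is named; a barrier is counted from the separate reactants, each as the data set optimised it on its own. The energies are the RGD1 data set's own, at B3LYP-D3/TZVP; the set assigned the saddle point to this reaction with a trained classifier and reports no path followed from it at a DFT level; bond orders and charges are ours, at B3LYP-D3(BJ)/def2-SVP on the data set's geometries.

The solution begins with the drawn structures. The reactant `[H]/[O+]=[N+:7](/[CH2-:6])[NH-:5]` has a central nitrogen, N7, bonded to three atoms: a protonated oxygen, the methylene carbon C6 and the nitrogen N5. As drawn, C6 and N5 each bear a negative formal charge, while N7 and the oxygen each bear a positive one. The other reactant `[CH3:4]O` offers a methyl carbon, C4, with the hydrogen H4 on it. In the product `[NH2:5][N:7](O)[CH2:6][CH2:4]O` all atoms are drawn neutral, and the former methanol carbon sits at the chain's hydroxyl side, next to C6.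

Three bonds are at stake. C6-C4 forms. N5-H4 forms. C4-H4 breaks. The atoms C6, N7, N5, H4 and C4 make up a ring of five at the saddle point, so the two ends of the charged reactant take hold of the two ends of one carbon-hydrogen bond.

How high should the barrier be? The forecaster reasoned that the carbon-hydrogen bond of methanol is a reluctant partner, being neither acidic nor hydridic. It reasoned that C4 would have to give up H4 as a proton while accepting a new bond from C6, and it thought that these two demands would pull the electron density on C4 in opposite directions. The forecaster judged that the charged reactant stores energy of its own, which should take something off the cost. One would therefore expect a barrier above that of a polar addition.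

The calculation gives a 40.8 kcal/mol barrier in electronic energy at B3LYP-D3/TZVP in the gas phase (above the separate reactants, each as the data set optimised it on its own). On this number, the blind forecast of 40.0 kcal/mol for the barrier in electronic energy at B3LYP-D3/TZVP in the gas phase (above the separate reactants, each as the data set optimised it on its own) came out 0.8 kcal/mol too low, which counts as a hit. For the balance of the two sides the calculation gives a reaction energy of -36.5 kcal/mol in electronic energy at B3LYP-D3/TZVP in the gas phase (between the molecules of the two sides, each as the data set optimised it on its own). The way back has a reverse barrier of 77.3 kcal/mol in electronic energy at B3LYP-D3/TZVP in the gas phase (above the product as the data set optimised it on its own).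

What does the saddle point look like? The forecaster argued that N5 is strongly basic, so that the C4-H4 bond should be clearly stretched. It thought that the bond between the two carbons would still be long, and that its formation should be the less developed of the changes.

The calculated geometry shows C6-C4 at 2.51 Å and N5-H4 at 1.25 Å and C4-H4 at 1.45 Å at the transition state. On the carbon-carbon distance, the forecast of 2.15 Å for C6-C4 came out 0.36 Å too short. On the breaking bond, the forecast of 1.38 Å for C4-H4 came out 0.07 Å too short, which counts as a hit.

How far has each bond come? Here bond orders are Wiberg bond orders in the IAO basis and charges are IAO charges, at B3LYP-D3(BJ)/def2-SVP on the data set's geometries. On the carbon-carbon bond, C6-C4 stands at 35% of its change in bond order at the transition state. On the two bonds to hydrogen, N5-H4 stands at 58% of its change in bond order, and C4-H4 stands at 57% of its change in bond order. Set against the carbon-carbon bond, at the transition state, N5-H4 is further along than C6-C4, and C4-H4 is further along than C6-C4 at the transition state. For the two bonds at N7 the calculation gives a C6-N7 bond order of 1.33 at the transition state and an N7-N5 bond order of 1.20. The charges at the reacting atoms are -0.42 e on N5, 0.18 e on H4 and -0.22 e on C4. Over the three bonds, on average the three forming and breaking bonds stand at 50% of their change in bond order, and this is a central transition state.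

The answer: a barrier of 40.8 kcal/mol in electronic energy at B3LYP-D3/TZVP in the gas phase (above the separate reactants, each as the data set optimised it on its own); C6-C4 at 2.51 Å and N5-H4 at 1.25 Å and C4-H4 at 1.45 Å at the transition state.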